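The forecaster could see the two drawn structures, the list of bonds that change, and the method to be used. It could see no energy, no distance and no geometry from the calculation. The starting material is `C[C@@H]([CH2:9][OH:3])N[CH:6]=[O:7]`, which carries a hydroxymethyl group and a formamide on one stereocentre, and the product is `C[C@@H]([CH:9]=[O:3])N[CH2:6][OH:7]`. Two hydrogens move across. C9-H9 breaks and C6-H9 forms, which carries a hydrogen from the carbinol carbon to the formyl carbon. O3-H3 breaks and O7-H3 forms, which carries the hydroxyl hydrogen to the formyl oxygen. C9-O3 rises to a double bond and C6-O7 drops to a single bond, so an alcohol becomes an aldehyde while the formamide becomes an N-hydroxymethyl amine.

The forecaster reasoned that both transfers would have to take place within one cyclic arrangement. It expected H9 to approach C6 at a poor angle, and it expected this to make the step costly. The forecaster argued that giving up the amide would cost energy that the new aldehyde could repay only in part. It also held that nothing in the medium could ease the step, so it expected a high barrier. The forecaster inferred that a product lying above the reactant should give a transition state looking like the product. It pictured H3 as essentially delivered to O7 at that point, with the new bond to oxygen expected to be only slightly stretched. The bond from C9 to H9 was expected to be clearly elongated, somewhat past the midpoint of its transfer.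

Now to the calculation. The reacting atoms form a ring of six atoms at the saddle point, and the path runs in one stage. The geometry found there has 1.45 Å for C6-H9 and 1.09 Å for O7-H3 and 1.38 Å for C9-H9 and 1.36 Å for O3-H3 at the transition state. For reference, the calculation gives a C9-H9 distance of 1.11 Å at the reactant end of the path and an O7-H3 distance of 0.97 Å at the product end of the path. To judge how far each bond has gone, a definition is needed: by bond order is meant the Wiberg bond order in the IAO basis, by charge the IAO charge, at B3LYP-D3(BJ)/def2-SVP. On that measure O7-H3 has covered 67% of the way to its product bond order at the transition state, and C9-H9 has covered 49% of the way to its product bond order. Over the whole set, the four forming and breaking bonds have made 57% of their change in bond order on average.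

The cost comes next, and the convention is this: energies are given in electronic energy at ωB97M-V/def2-TZVP//B3LYP-D3(BJ)/def2-SVP in the gas phase, unless something else is named, and a barrier is counted from the minimum at the reactant end of the path. The calculation gives a 61.5 kcal/mol barrier in electronic energy above the minimum at the reactant end of the path at ωB97M-V/def2-TZVP//B3LYP-D3(BJ)/def2-SVP in the gas phase. From one end of the path to the other it gives a reaction energy of 18.9 kcal/mol in electronic energy between the minima at the two ends of the path at ωB97M-V/def2-TZVP//B3LYP-D3(BJ)/def2-SVP in the gas phase.

The guesses can then be taken one at a time. On the height of the climb, the blind forecast of 46.0 kcal/mol for the barrier in electronic energy above the minimum at the reactant end of the path at ωB97M-V/def2-TZVP//B3LYP-D3(BJ)/def2-SVP in the gas phase came out 15.5 kcal/mol too low. On the hydrogen arriving at the formyl oxygen, the blind forecast of 1.08 Å for O7-H3 at the transition state came out 0.01 Å too short, which counts as a hit. On the hydrogen leaving the carbinol carbon, the forecast of 1.38 Å for C9-H9 came out exactly right, which counts as a hit. On the place of the saddle point along the path, the blind forecast that the transition state would be late does not hold: the saddle point is central.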